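`OC[C:4]([CH2:6][O:1][CH:9]=[CH2:5])=[CH2:3]`

What happens to this rearrangement when the group on C4 is a 4-cyanophenyl ring in place of a hydroxymethyl group? The hydroxymethyl member, `C=COCC(=C)CO`, goes over to `C=C(CO)CCC=O`, with the atoms labelled as in `OC[C:4]([CH2:6][O:1][CH:9]=[CH2:5])=[CH2:3]>>OC[C:4](=[CH2:6])[CH2:3][CH2:5][CH:9]=[O:1]`. The 4-cyanophenyl member, `[CH2:5]=[CH:9][O:1][CH2:6][C:4](=[CH2:3])c1ccc(C#N)cc1`, goes over to `[CH2:6]=[C:4]([CH2:3][CH2:5][CH:9]=[O:1])c1ccc(C#N)cc1` by the same bond changes. In each, O1 links C9 to C6, and C5 and C3 are the two terminal carbons. C5-C3 forms and O1-C6 breaks, C9-O1 rises to a double bond, as does C6-C4, and C5-C9 and C4-C3 each drops to a single bond. At the transition state the reacting atoms form a ring of six atoms, a boat in both members.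

The varied group stands on C4, and C4 neither gains nor loses a bond as drawn. Its neighbours do: C6 loses O1, and C3 gains C5. Two questions open from there. How high is the barrier with each group? Does the exchange at C4 reach the bond breaking at C6, the bond forming at C3, or both?

What follows is electronic energy at ωB97M-V/def2-TZVP on geometries from B3LYP-D3(BJ)/def2-SVP in the gas phase wherever nothing else is named, with each barrier counted from the reactant at its lowest located minimum. In the calculation, from the hydroxymethyl member to the 4-cyanophenyl member the barrier in electronic energy above the reactant at its lowest located minimum at ωB97M-V/def2-TZVP//B3LYP-D3(BJ)/def2-SVP in the gas phase goes down by 1.1 kcal/mol, from 36.8 kcal/mol to 35.7 kcal/mol.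

By bond order is meant the Wiberg bond order in the IAO basis, by charge the IAO charge, at B3LYP-D3(BJ)/def2-SVP. Take C6 next: how far has O1-C6 come at each transition state? The share of its change in bond order that O1-C6 has made at the transition state of the hydroxymethyl member, 59%, is larger than that at the transition state of the 4-cyanophenyl member, 53%. O1 is the atom that leaves C6. What charge does it carry at each transition state? The optimised structures place -0.43 e on O1 at the transition state of the hydroxymethyl member, beside -0.41 e on O1 at the transition state of the 4-cyanophenyl member.

What of C5-C3 at the other neighbour of C4, and of the charges on C5, C6 and C3? The two members are about the same in the share of its change in bond order that C5-C3 has made, the charge on C5, the charge on C6 and the charge on C3, all at the transition state. Within each member, which of these two bonds has come further? At the transition state of the hydroxymethyl member, C5-C3 is less advanced than O1-C6, and O1-C6 is further along than C5-C3 at the transition state of the 4-cyanophenyl member. Where on the path does each transition state stand? The transition state is central in both members.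

Each product, as drawn, has a double bond between C9 and O1 and another between C4 and C6. Where does the step end in energy? The reaction energy in electronic energy between the separate, relaxed molecules of the two sides at ωB97M-V/def2-TZVP//B3LYP-D3(BJ)/def2-SVP in the gas phase for the hydroxymethyl member, -19.1 kcal/mol, and that for the 4-cyanophenyl member, -18.2 kcal/mol, are about the same. One comparison of the barriers remains. The barrier in electronic energy above the reactant at its lowest located minimum at B3LYP-D3(BJ)/def2-SVP in the gas phase for the hydroxymethyl member, 30.5 kcal/mol, and that for the 4-cyanophenyl member, 30.8 kcal/mol, are about the same.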